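Here is the step for today: `C[C:3](=O)[O:8]/[CH:5]=[CH:6]\[CH:4]=[N:1]\c1ccccc1>>C[C:3](=O)[N:1](c1ccccc1)/[CH:4]=[CH:6]\[CH:5]=[O:8]`. The step drawn here, read from left to right, is a 1,5-shift of an acyl group from oxygen to nitrogen. Which bonds have to be made and broken? N1-C3 forms and O8-C3 breaks. What are you starting from? The reactant is an enol ester: O8 joins C5 to the acetyl carbon C3, and C3 carries a methyl group and a doubly bonded oxygen. C5 is double-bonded to C6, and the drawing puts O8 and C4 cis across that double bond. C6 is singly bonded to C4, and C4 is the carbon of an imine whose nitrogen, N1, bears a phenyl ring. What do you get at the other end? The product is an amide: N1 carries C3, the phenyl ring and C4. And the chain between N1 and O8? N1-C4 drops to a single bond, C4-C6 rises to a double bond, C6-C5 drops to a single bond, and C5-O8 rises to a double bond. You now have an aldehyde, with C5 as its carbon and O8 as its oxygen. One level serves throughout, B3LYP-D3(BJ)/def2-SVP, and the energies are electronic; every barrier is taken from the reactant at its lowest located minimum; no structure was relaxed in a solvent model: each such model acts on the gas-phase geometries as they are. This step's barrier stands at 12.9 kcal/mol in the gas phase and at 12.7 kcal/mol in a conductor-like polarizable continuum model of toluene, a shift of -0.2 kcal/mol with the change of medium. Among the steps counted for the class, 155 in all, a median shift of -0.9 kcal/mol is found, and a span of -1.5 kcal/mol to -0.2 kcal/mol for eight of ten; this step, itself counted, lies at the upper edge of that span. When a further step of the class is taken up, its barrier in the gas phase less 0.9 kcal/mol stands for the one in the conductor-like model of toluene, plus or minus 0.7 kcal/mol, the farthest that the span runs from its median; that margin is on the change of medium alone; more than half of the median shift is margin here (0.7 kcal/mol of 0.9 kcal/mol): the direction carries to a further step, the size much less so. Worked through for this step, 12.9 kcal/mol less 0.9 kcal/mol equals 12.0 kcal/mol; computed in the conductor-like model of toluene, the barrier is 12.7 kcal/mol; the two lie 0.7 kcal/mol apart, inside the margin; with nothing taken off the gap would be 0.2 kcal/mol: on this step the rule does worse than leaving the barrier as it is.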